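`N/[C:2](O)=[C:4](\N)C[C:6](=O)[OH:1]`

Picture a ring of four atoms at the saddle point, C2, C4, C6 and O1: that is the ring in which the bonds change. Here is the reaction as drawn: `N/[C:2](O)=[C:4](\N)C[C:6](=O)[OH:1]>>N[C:2](O)([OH:1])[C:4]1(N)C[C:6]1=O`. A carbon-carbon bond forms, a carbon-oxygen bond forms, a carbon-oxygen bond breaks and a carbon-carbon double bond becomes a single bond: this step and the other members of its class, steps that start from one molecule, taken from a public data set and computed anew, share this pattern of bonds. For the class it counts which bonds change and which of them share an atom, nothing else in the molecule; no member has more than 10 non-hydrogen atoms.

What do you start from? An open chain of four carbons with a carboxylic acid at one end. C6 is the acid carbon: it carries the carbonyl oxygen and the hydroxyl oxygen O1, and a methylene group links it to C4. C4 bears an amino group and is double-bonded to C2, and C2 bears an amino group and a hydroxyl group.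

Which bonds change? C6-O1 breaks, C2-O1 forms, C6-C4 forms, and C2-C4 drops to a single bond.

And what do you end with? A new ring of three carbons, made up of C4, the methylene carbon and C6. In this ring C6 is a ketone carbon, and C4 bears its amino group and C2 as substituents. C2 is now a saturated carbon with one amino group and two hydroxyl groups, and O1 belongs to one of those hydroxyl groups.

The two barriers told here count from the minimum at the reactant end of the path; in this class one molecule passes through the saddle point; all at B3LYP-D3(BJ)/def2-SVP in the gas phase, the geometries and harmonic frequencies too. The energy that vibrations keep at absolute zero, the zero-point energy, differs between starting point and saddle point: that difference is added to the electronic barrier. With zero-point energy the barrier of this step reads 72.2 kcal/mol, in electronic energy 74.8 kcal/mol: they differ by the correction, -2.6 kcal/mol. 120 steps counted for the class: a median correction of -2.5 kcal/mol, four in five between -3.4 kcal/mol and -1.7 kcal/mol; this step's correction lies inside that range. A margin of 0.9 kcal/mol around the electronic barrier less 2.5 kcal/mol took in at least four in five of these steps: keep it for a further step. Applied here the rule yields 72.3 kcal/mol, the calculation 72.2 kcal/mol; that leaves 0.1 kcal/mol, which is inside the margin.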